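Take the drawing from its reacting atoms, `O=C[N:4]1C[CH:1]([OH:5])[CH2:2]1>>O=C[N:4]1C[C@@H:1]1[CH2:2][OH:5]`: N4 carries a formyl group, C1 carries a hydroxyl group through O5 and one hydrogen, and C2 is a ring methylene bonded to both C1 and N4. In this step a carbon-nitrogen bond forms, a carbon-oxygen bond forms, a carbon-nitrogen bond breaks and a carbon-oxygen bond breaks; the steps of its class, steps that start from one molecule, taken from two public data sets and computed anew, all share this pattern of bonds between the same elements. The class takes in which changing bonds share an atom and leaves out all else in a structure; in size the members go up to 9 non-hydrogen atoms.

The reactant is an azetidine, a four-membered ring of one nitrogen and three carbons. Going round it from N4, the atoms are an unlabelled methylene, then C1, then C2, which closes back onto N4. C1 and N4 share no bond in this ring, and each is joined to the unlabelled methylene. O5 is bonded to C1 alone among the ring atoms, and C2 carries only its two ring bonds and two hydrogens.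

Two bonds break and two form in this one step. O5-C1 breaks and O5-C2 forms, so the hydroxyl oxygen ends up on C2. N4-C2 breaks and C1-N4 forms, so the nitrogen exchanges its bond to C2 for a bond to C1. At the saddle point, C1, N4, C2 and O5 form a ring of four atoms.

The product is an aziridine. Its new three-membered ring is made of N4, C1 and the unlabelled methylene. C2 now stands outside that ring as a methylene on C1 and bears the hydroxyl group, and C1 is drawn as a stereocentre.

The two barriers are taken from the minimum at the reactant end of the path; one level serves throughout, B3LYP-D3(BJ)/def2-SVP, for geometries and harmonic frequencies too; free energies are for an ideal gas at 1 atm, 298.15 K; in this class one molecule passes through the saddle point. From electronic to Gibbs free energy a barrier adds three changes: zero-point energy, thermal enthalpy, and entropy times minus the temperature. This step's barrier: 92.1 kcal/mol in electronic energy, 89.3 kcal/mol in free energy; the correction is -2.8 kcal/mol. Among 104 steps of this class the correction runs from -5.5 kcal/mol to -2.4 kcal/mol in four cases of five, with -4.1 kcal/mol as its median; the step told here lies inside that range. On a further step of the class take 4.1 kcal/mol off the electronic barrier and keep a margin of 1.7 kcal/mol: that held in at least four of five counted steps. Checked on this step itself: 88.0 kcal/mol from the rule, 89.3 kcal/mol from the calculation, a distance of 1.3 kcal/mol, inside the margin.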